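Drawn here is `n1c[nH]cc1[C@H]1CCCc2c1cc[cH:1][c:4]2[NH:2][C:7]([C:6]([F:5])(F)F)=[O:8]`. At one end an imidazole ring hangs from the stereogenic carbon of a saturated ring, and that ring is fused to a benzene ring. On the benzene ring, C4 stands next to a fusion carbon and is bonded to N2. N2 carries H2 and joins C7, the carbonyl carbon bearing O8, and C7 leads on to C6, the trifluoromethyl carbon that holds F5. The moving part is C7-N2, the link between the carbonyl carbon and the nitrogen. What happens here is a rotation about the bond from carbon to nitrogen in an N-aryl amide. The side of O8 is held by C4 at the outset and by H2 at the finish. A neural network potential named OrbMol v2 gave both energies and geometries.

The forecaster took the form at the outset for the usual arrangement of a secondary amide, with the aryl carbon C4 on the oxygen side and H2 toward the trifluoromethyl group, where a weak contact with fluorine was available. The form at the finish, it reasoned, pressed the aryl ring against C6, gave up that contact and aligned the dipoles less well. The ortho alkyl substituent turned the ring out of the amide plane, which eased the crowding at some cost in conjugation, and the forecaster placed the finish clearly above the outset. For the barrier it looked to the overlap between the nitrogen lone pair and the carbonyl, which had to break: the electron-withdrawing trifluoromethyl group strengthened that donation and pushed the barrier up, the aryl group competed for the lone pair and pulled it down, and the gas phase gave the ground state no polar stabilisation. It settled on a moderate amide barrier and left the imidazole out as too far away to play a direct part. At the top it pictured nitrogen pyramidalising and C7-N2 stretching toward a single bond, held slightly short by the electron-poor carbonyl carbon.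

The scale is gas-phase electronic energy, from the first minimum, except where stated. The crossing requires a barrier of 16.7 kcal/mol in electronic energy. The barrier belongs to a single initial conformer. The guess of 18.0 kcal/mol for the barrier in electronic energy ended up 1.3 kcal/mol too high. The potential aims to copy ωB97M-V/def2-TZVPD. The same crossing carries a free energy barrier of 16.2 kcal/mol at 298 K (low modes treated after Grimme), beside a return barrier of 15.4 kcal/mol in electronic energy.

The end lies 1.3 kcal/mol above the start in electronic energy. In free energy at 298 K the end lies at 1.6 kcal/mol against the start. On end minus start in electronic energy the forecaster gave 5.0 kcal/mol, which is 3.7 kcal/mol too high.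

At the top both groups on N2 lean toward O8, one on each face of the carbonyl plane. Only one of the two ways over the top was computed. The torsion angle O8-C7-N2-H2 goes from about -175° at the outset to 67° at the top and to about 5° at the finish. The torsion angle O8-C7-N2-C4 reads -65° at the top, against about -5° at the outset and about 175° at the finish. At the outset the total of the bond angles around N2 is 360°, at the top about 340°, at the finish 359°. C7-O8 goes from 1.21 Å through 1.19 Å at the top to 1.21 Å. A turn about N2-C4 comes with the motion. The twist about N2-C4 (zero when flat) goes from about 75° at the outset to about 30° at the top and to about 85° at the finish. The group joined through C7-C6 turns as well. The torsion angle O8-C7-C6-F5 goes from about -70° through -117° at the top to about -10°. At the top C7-N2 measures 1.42 Å; it is 1.35 Å at the outset and 1.35 Å at the finish. The guess for the axis at the transition state, 1.43 Å, was 0.01 Å too long.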